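What can be read off the drawing, with no energy in hand? The step is `[H]/[N:8]=[CH:1]/C.C[CH:5]([OH:9])[CH2:4]N>>C[CH:5]=[O:9].C[CH:1]([NH2:8])[CH2:4]N`. In the first reactant, C1 carries a methyl group and a double bond to N8, and N8 carries a hydrogen. In the second, C5 carries a methyl group and O9, and O9 carries H9. The neighbouring C4 is a methylene carbon with an amino group on it.

What has to change? C4 moves from C5 to C1: C4-C5 breaks and C1-C4 forms. H9 passes from O9 to N8: H9-O9 breaks and N8-H9 forms. C5-O9 rises to a double bond, and C1-N8 drops to a single bond. At the saddle point the reacting atoms form a ring of six atoms. That saddle point and the minima on both sides were optimised at B3LYP-D3(BJ)/def2-SVP in the gas phase, and every other level is a single point on those geometries.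

A number for this saddle point is a number at some level, so what has to be known about each level? What does the dispersion term do to the barrier? What does ωB97M-V/def2-TZVP do to it? And how high is the barrier at each level? One convention comes ahead of any number: the level is B3LYP-D3(BJ)/def2-SVP in the gas phase and the energies are given in electronic energy, unless something else is named; a barrier is counted from the separated molecules.

Start with the dispersion term. At B3LYP-D3(BJ)/def2-SVP, in electronic energy, the D3(BJ) dispersion term lowers the barrier, counted from the separated molecules, by 7.5 kcal/mol. Now for the other question, on the level with its own functional and basis set. Set against B3LYP-D3(BJ)/def2-SVP, ωB97M-V/def2-TZVP//B3LYP-D3(BJ)/def2-SVP raises the barrier, counted from the separated molecules, by 12.4 kcal/mol, both in electronic energy in the gas phase.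

Those are shifts, and a careful reader still wants the barriers themselves, level by level. The barrier in electronic energy above the separated molecules in the gas phase, always with the saddle point and the minima on both sides as optimised at B3LYP-D3(BJ)/def2-SVP, comes to 56.6 kcal/mol at B3LYP-D3(BJ)/def2-SVP, 64.1 kcal/mol at B3LYP/def2-SVP and 69.0 kcal/mol at ωB97M-V/def2-TZVP.

One thing remains open: how do the two sides of the step compare in energy? The calculation finds a reaction energy of -4.1 kcal/mol in electronic energy between the separate, relaxed molecules of the two sides at B3LYP-D3(BJ)/def2-SVP in the gas phase. Next comes a reaction energy of -3.8 kcal/mol in electronic energy between the separate, relaxed molecules of the two sides at B3LYP/def2-SVP//B3LYP-D3(BJ)/def2-SVP in the gas phase. The third value is a reaction energy of -3.6 kcal/mol in electronic energy between the separate, relaxed molecules of the two sides at ωB97M-V/def2-TZVP//B3LYP-D3(BJ)/def2-SVP in the gas phase.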